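Question: how far does the barrier of the step `CC(=O)N(C)c1cc[c:3]([N+:9]#[C-:8])cc1>>CC(=O)N(C)c1cc[c:3]([C:8]#[N:9])cc1` differ from one level of theory to another, with the structures of the saddle point and of the minima on both sides kept unchanged?

Answer: the molecule on the left holds a six-membered carbon ring. C3 is a member of this ring, and each of its two ring neighbours carries a hydrogen. The ring carbon opposite C3 carries a nitrogen that bears a methyl group and an acetyl group. On the left, C3 is bonded to N9, which has the formal positive charge. N9 is triple-bonded to the terminal atom C8, which has the formal negative charge and has no other neighbour. On the right, C3 is bonded to C8, C8 is triple-bonded to the terminal atom N9, and neither atom has a formal charge. Reading the two sides against each other, the new bond C3-C8 forms and C3-N9 breaks in the same step. The rest of the molecule is drawn alike on both sides.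

As drawn, from left to right, this step is a rearrangement of an isocyanide to a nitrile.

The saddle point and the minima on both sides were optimised at B3LYP-D3(BJ)/def2-SVP. The three other levels are single points on those structures. What does each of them do to the barrier, and by how many kilocalories? How high is the barrier at each level? What reaction energy belongs to each?

The level is B3LYP-D3(BJ)/def2-SVP in the gas phase and the energies are given in electronic energy, unless something else is named; a barrier is counted from the reactant at its lowest located minimum.

The first shift belongs to the single point with another functional and another basis set. Set against B3LYP-D3(BJ)/def2-SVP, M06-2X/6-31G(d)//B3LYP-D3(BJ)/def2-SVP lowers the barrier, counted from the reactant at its lowest located minimum, by 3.5 kcal/mol, both in electronic energy in the gas phase.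

The second shift belongs to the single point that keeps the basis set of the geometry's own level. Set against B3LYP-D3(BJ)/def2-SVP, ωB97X-D/def2-SVP//B3LYP-D3(BJ)/def2-SVP moves the barrier, counted from the reactant at its lowest located minimum, by 0.2 kcal/mol, which counts as about the same, both in electronic energy in the gas phase.

The third shift belongs to the single point that differs from the second in the basis set alone. Set against B3LYP-D3(BJ)/def2-SVP, ωB97X-D/def2-TZVP//B3LYP-D3(BJ)/def2-SVP lowers the barrier, counted from the reactant at its lowest located minimum, by 3.0 kcal/mol, both in electronic energy in the gas phase.

With the three shifts stated, the barriers themselves can now be given in the same order, opening with the geometry's own level. Keeping the structures of the saddle point and of the minima on both sides as B3LYP-D3(BJ)/def2-SVP gave them, the barrier in electronic energy above the reactant at its lowest located minimum in the gas phase is 41.8 kcal/mol at B3LYP-D3(BJ)/def2-SVP, 38.3 kcal/mol at M06-2X/6-31G(d), 42.0 kcal/mol at ωB97X-D/def2-SVP and 38.8 kcal/mol at ωB97X-D/def2-TZVP.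

The remaining question concerns the two ends of the step, the separate molecules `[C-]#[N+]c1ccc(N(C)C(C)=O)cc1` and `CC(=O)N(C)c1ccc(C#N)cc1`. Between these two the calculation gives a reaction energy in electronic energy between the separate, relaxed molecules of the two sides at B3LYP-D3(BJ)/def2-SVP in the gas phase that comes to -19.5 kcal/mol. The first single point yields a reaction energy in electronic energy between the separate, relaxed molecules of the two sides at M06-2X/6-31G(d)//B3LYP-D3(BJ)/def2-SVP in the gas phase that comes to -19.9 kcal/mol. The second single point yields a reaction energy in electronic energy between the separate, relaxed molecules of the two sides at ωB97X-D/def2-SVP//B3LYP-D3(BJ)/def2-SVP in the gas phase that comes to -19.0 kcal/mol. The third single point yields a reaction energy in electronic energy between the separate, relaxed molecules of the two sides at ωB97X-D/def2-TZVP//B3LYP-D3(BJ)/def2-SVP in the gas phase that comes to -20.5 kcal/mol.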